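Question: for the step `C=C/[C:6](CC(C)C)=[CH:4]\[CH:1]=[CH:7]/[CH3:3]>>C=C[C@H:6](CC(C)C)/[CH:4]=[CH:1]\[CH:7]=[CH2:3]`, what barrier does each level of theory give when the structures stay fixed?

Answer: the bond H3-C6 has to form and the bond H3-C3 has to break. Read along the chain of the reactant: C3 is a methyl carbon on C7, C7 is double-bonded to C1, C1 is joined to C4 by a single bond, and C4 is double-bonded to C6, which carries a vinyl group and an isobutyl group. H3 moves between the two ends of this stretch of five carbons, from C3 to C6. In the product, C3-C7 rises to a double bond and C1-C4 rises to a double bond, while C7-C1 drops to a single bond and C4-C6 drops to a single bond. C3 ends as a methylene end, and C6 ends as a carbon with four different substituents, one of them the former H3. The step drawn here, read from left to right, is a [1,5]-sigmatropic hydrogen shift.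

The saddle point and the minima on both sides were optimised at B3LYP-D3(BJ)/def2-SVP, and every other level here is a single point on those structures. Two questions are open. How high does each level put the saddle point above the reactant? How far does each one stand from the geometry's own level?

What follows is electronic energy at B3LYP-D3(BJ)/def2-SVP in the gas phase, with each barrier counted from the reactant at its lowest located minimum, wherever nothing else is named. The optimisation itself leads to a barrier of 42.0 kcal/mol in electronic energy above the reactant at its lowest located minimum at B3LYP-D3(BJ)/def2-SVP in the gas phase. The first single point comes out at a barrier of 47.1 kcal/mol in electronic energy above the reactant at its lowest located minimum at B3LYP/6-31G(d)//B3LYP-D3(BJ)/def2-SVP in the gas phase. The second brings a barrier of 43.3 kcal/mol in electronic energy above the reactant at its lowest located minimum at B3LYP-D3(BJ)/def2-TZVP//B3LYP-D3(BJ)/def2-SVP in the gas phase. The third brings a barrier of 40.1 kcal/mol in electronic energy above the reactant at its lowest located minimum at PBE0-D3(BJ)/def2-SVP//B3LYP-D3(BJ)/def2-SVP in the gas phase.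

What separates the two ends of the step? The optimised minima give a 9.4 kcal/mol reaction energy in electronic energy between the reactant and the product, each at its lowest located minimum at B3LYP-D3(BJ)/def2-SVP in the gas phase. The first single point yields a 10.7 kcal/mol reaction energy in electronic energy between the reactant and the product, each at its lowest located minimum at B3LYP/6-31G(d)//B3LYP-D3(BJ)/def2-SVP in the gas phase. The second yields an 8.7 kcal/mol reaction energy in electronic energy between the reactant and the product, each at its lowest located minimum at B3LYP-D3(BJ)/def2-TZVP//B3LYP-D3(BJ)/def2-SVP in the gas phase. The third yields a 9.5 kcal/mol reaction energy in electronic energy between the reactant and the product, each at its lowest located minimum at PBE0-D3(BJ)/def2-SVP//B3LYP-D3(BJ)/def2-SVP in the gas phase.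

Now the second question, with the single points in the same order. To begin with, in electronic energy in the gas phase, the change from B3LYP-D3(BJ)/def2-SVP to B3LYP/6-31G(d)//B3LYP-D3(BJ)/def2-SVP raises the barrier, counted from the reactant at its lowest located minimum, by 5.1 kcal/mol. For the next one, in electronic energy in the gas phase, the change from B3LYP-D3(BJ)/def2-SVP to B3LYP-D3(BJ)/def2-TZVP//B3LYP-D3(BJ)/def2-SVP raises the barrier, counted from the reactant at its lowest located minimum, by 1.3 kcal/mol. Finally, in electronic energy in the gas phase, the change from B3LYP-D3(BJ)/def2-SVP to PBE0-D3(BJ)/def2-SVP//B3LYP-D3(BJ)/def2-SVP lowers the barrier, counted from the reactant at its lowest located minimum, by 1.9 kcal/mol.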